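In `Clc1ccc(-c2cccc[c:5]2[N+:2]#[C-:4])cc1>>Clc1ccc(-c2cccc[c:5]2[C:4]#[N:2])cc1`, one bond has to be made and one has to be broken: C5-C4 forms and C5-N2 breaks. As drawn, from left to right, this step is a rearrangement of an isocyanide to a nitrile. The atom C5 belongs to a benzene ring, and the ring carbon beside it carries a chlorophenyl ring, the same on both sides as drawn. In the reactant, C5 is bonded to N2, which bears a formal positive charge, and N2 is triply bonded to C4, which bears a formal negative charge. In the product, C5 is bonded to C4, C4 is triply bonded to N2, and neither atom bears a formal charge. So the two atoms stay joined to each other and change places on the ring.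

The saddle point between these two structures and the minima on both sides were optimised at B3LYP-D3(BJ)/def2-SVP in gas phase. The other levels here, B3LYP-D3(BJ)/def2-TZVP, B3LYP/6-31G(d) and M06-2X/6-311+G(d,p), are single points on those geometries. How high does the saddle point stand above the reactant? How far does that number differ from level to level, with the geometries held fixed? To count that height, a convention is needed: barriers are counted from the reactant at its lowest located minimum; unless something else is named they are given in electronic energy, in the gas phase, at B3LYP-D3(BJ)/def2-SVP.

The first single point changes the basis set alone. Going from B3LYP-D3(BJ)/def2-SVP to B3LYP-D3(BJ)/def2-TZVP//B3LYP-D3(BJ)/def2-SVP, in electronic energy in the gas phase, lowers the barrier, counted from the reactant at its lowest located minimum, by 2.6 kcal/mol. The next level removes the dispersion term and changes the basis set. Going from B3LYP-D3(BJ)/def2-SVP to B3LYP/6-31G(d)//B3LYP-D3(BJ)/def2-SVP, in electronic energy in the gas phase, lowers the barrier, counted from the reactant at its lowest located minimum, by 3.6 kcal/mol. The last level has another functional and another basis set. Going from B3LYP-D3(BJ)/def2-SVP to M06-2X/6-311+G(d,p)//B3LYP-D3(BJ)/def2-SVP, in electronic energy in the gas phase, lowers the barrier, counted from the reactant at its lowest located minimum, by 4.8 kcal/mol.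

Now the barriers themselves, for the same saddle point. The step has to pass a barrier in electronic energy above the reactant at its lowest located minimum at B3LYP-D3(BJ)/def2-SVP in the gas phase that comes to 42.1 kcal/mol. Next stands a barrier in electronic energy above the reactant at its lowest located minimum at B3LYP-D3(BJ)/def2-TZVP//B3LYP-D3(BJ)/def2-SVP in the gas phase that comes to 39.5 kcal/mol. Then comes a barrier in electronic energy above the reactant at its lowest located minimum at B3LYP/6-31G(d)//B3LYP-D3(BJ)/def2-SVP in the gas phase that comes to 38.6 kcal/mol. The last of the four is a barrier in electronic energy above the reactant at its lowest located minimum at M06-2X/6-311+G(d,p)//B3LYP-D3(BJ)/def2-SVP in the gas phase that comes to 37.4 kcal/mol.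

The energy between the two ends of the step is a separate question. How far below the reactant does the product lie? For the step as drawn the calculation finds a reaction energy of -19.4 kcal/mol in electronic energy between the separate, relaxed molecules of the two sides at B3LYP-D3(BJ)/def2-SVP in the gas phase. Next stands a reaction energy of -21.2 kcal/mol in electronic energy between the separate, relaxed molecules of the two sides at B3LYP-D3(BJ)/def2-TZVP//B3LYP-D3(BJ)/def2-SVP in the gas phase. Then comes a reaction energy of -21.8 kcal/mol in electronic energy between the separate, relaxed molecules of the two sides at B3LYP/6-31G(d)//B3LYP-D3(BJ)/def2-SVP in the gas phase. The last of the four is a reaction energy of -20.0 kcal/mol in electronic energy between the separate, relaxed molecules of the two sides at M06-2X/6-311+G(d,p)//B3LYP-D3(BJ)/def2-SVP in the gas phase.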